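`c1csc([C:6]#[N+:2][O-:9])c1.COC[C:1]#[C:3]C`

Five atoms make up the ring I care about: C6, N2 and O9 from one molecule, C1 and C3 from the other, in `c1csc([C:6]#[N+:2][O-:9])c1.COC[C:1]#[C:3]C>>COC[c:1]1[c:6](-c2cccs2)[n:2][o:9][c:3]1C`. I read the left side atom by atom. N2 is bonded to C6 and to O9. C6 carries the thiophene ring. C1 carries the methoxymethyl group and C3 carries the methyl group. C6-N2 is drawn as a triple bond, and so is C1-C3. Now the right side. C6-C1 is a new bond. O9-C3 is a new bond. So two bonds form, and the five atoms end up as a closed ring.

As drawn, from left to right, this step is a 1,3-dipolar cycloaddition of a nitrile oxide to an alkyne.

How high is the saddle point on the way to that ring? And which kind of energy do I mean by high? I have to settle that now. I will start from the bare electronic energy and go one kind at a time. From here on, unless the sentence names something else, read every energy as electronic energy at ωB97M-V/def2-TZVP on geometries from B3LYP-D3(BJ)/def2-SVP in the gas phase and every barrier as measured from the separated molecules.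

I begin at the base. The saddle point carries a 13.8 kcal/mol barrier at ωB97M-V/def2-TZVP//B3LYP-D3(BJ)/def2-SVP in the gas phase, in electronic energy, above the separated molecules.

Next I bring in zero-point energy. That version of the climb is a 14.4 kcal/mol barrier at ωB97M-V/def2-TZVP//B3LYP-D3(BJ)/def2-SVP in the gas phase, in electronic energy with zero-point energy, above the separated molecules. I also want the same step at the geometry level. There, at B3LYP-D3(BJ)/def2-SVP in the gas phase, electronic energy with zero-point energy in place of electronic energy moves the barrier, counted from the separated molecules, by 0.6 kcal/mol: the two values count as about the same.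

Enthalpy is my next stop. Here I write down a 14.1 kcal/mol barrier at ωB97M-V/def2-TZVP//B3LYP-D3(BJ)/def2-SVP in the gas phase, in enthalpy, above the separated molecules. Again I check the geometry level. There, at B3LYP-D3(BJ)/def2-SVP in the gas phase, enthalpy in place of electronic energy moves the barrier, counted from the separated molecules, by 0.3 kcal/mol: the two values count as about the same.

Now comes free energy. The free energy of activation is the difference in Gibbs free energy between the saddle point and the separated molecules, the quantity that enters the rate constant of the step. In its plain harmonic form I get a 27.5 kcal/mol barrier at ωB97M-V/def2-TZVP//B3LYP-D3(BJ)/def2-SVP in the gas phase, in free energy (harmonic, 1 atm), above the separated molecules. The matching shift is clear too: at B3LYP-D3(BJ)/def2-SVP in the gas phase, free energy (harmonic, 1 atm) in place of electronic energy raises the barrier, counted from the separated molecules, by 13.7 kcal/mol.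

What happens when I treat the low modes differently? Now the climb is a 28.2 kcal/mol barrier at ωB97M-V/def2-TZVP//B3LYP-D3(BJ)/def2-SVP in the gas phase, in free energy (low modes after Grimme, 1 atm), above the separated molecules. On the geometry level, at B3LYP-D3(BJ)/def2-SVP in the gas phase, free energy (low modes after Grimme, 1 atm) in place of electronic energy raises the barrier, counted from the separated molecules, by 14.4 kcal/mol.

One choice remains, the standard state. With harmonic modes I note a 25.6 kcal/mol barrier at ωB97M-V/def2-TZVP//B3LYP-D3(BJ)/def2-SVP in the gas phase, in free energy (harmonic, 1 M), above the separated molecules. With the treated low modes I note a 26.3 kcal/mol barrier at ωB97M-V/def2-TZVP//B3LYP-D3(BJ)/def2-SVP in the gas phase, in free energy (low modes after Grimme, 1 M), above the separated molecules. I keep both shifts beside them. For the harmonic case, at B3LYP-D3(BJ)/def2-SVP in the gas phase, free energy (harmonic, 1 M) in place of electronic energy raises the barrier, counted from the separated molecules, by 11.8 kcal/mol. For the other case, at B3LYP-D3(BJ)/def2-SVP in the gas phase, free energy (low modes after Grimme, 1 M) in place of electronic energy raises the barrier, counted from the separated molecules, by 12.5 kcal/mol.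

Where does the step lead? I go to the closed ring on the right.

The step has a -79.7 kcal/mol reaction energy at ωB97M-V/def2-TZVP//B3LYP-D3(BJ)/def2-SVP in the gas phase, in electronic energy, between the minima at the two ends of the path.

The path also has a -73.4 kcal/mol reaction energy at B3LYP-D3(BJ)/def2-SVP in the gas phase, in electronic energy, between the minima at the two ends of the path.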